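A: Start with the bonds in `C[C:2](C)([N:5]=[C:7]=[NH:3])[CH3:8]`. N3-H8 forms, C8-H8 breaks and C2-N5 breaks. That is all it takes to split the molecule into `C=C(C)C` and `N#CN`.

B: And the bonds in between?

A: As drawn, C2-C8 rises to a double bond. N5-C7 goes from double to triple, and N3-C7 drops to a single bond. H8 leaves a methyl carbon and arrives on the terminal nitrogen of the same molecule.

B: So the chain has to close on itself. How many atoms take part?

A: Count them round: C2, N5, C7, N3, H8, C8. At the saddle point the reacting atoms form a ring of six atoms.

B: Where do the structures come from?

A: The saddle point and the minima on both sides were optimised at B3LYP-D3(BJ)/def2-SVP in the gas phase. Every other level is a single point on those structures.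

B: Then two things are open. How high is the climb to that saddle point? And how much does the number move when the level changes while the structures stay as they are?

A: One convention before any energy: unless something else is named, an energy here is an electronic energy at B3LYP-D3(BJ)/def2-SVP in the gas phase, and a barrier is counted from the minimum at the reactant end of the path.

B: Shifts before absolute values, please. Take the levels one by one.

A: According to the calculation, going from B3LYP-D3(BJ)/def2-SVP to M06-2X/def2-TZVP//B3LYP-D3(BJ)/def2-SVP, in electronic energy in the gas phase, raises the barrier, counted from the minimum at the reactant end of the path, by 3.4 kcal/mol.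

B: And the other single-point level?

A: There the calculation finds that going from B3LYP-D3(BJ)/def2-SVP to ωB97M-V/def2-TZVP//B3LYP-D3(BJ)/def2-SVP, in electronic energy in the gas phase, raises the barrier, counted from the minimum at the reactant end of the path, by 2.7 kcal/mol.

B: Now the barriers themselves, in the same order of levels, beginning with the level of the geometry.

A: The calculation gives a barrier of 45.5 kcal/mol in electronic energy above the minimum at the reactant end of the path at B3LYP-D3(BJ)/def2-SVP in the gas phase.

B: Next.

A: The calculation then gives a barrier of 49.0 kcal/mol in electronic energy above the minimum at the reactant end of the path at M06-2X/def2-TZVP//B3LYP-D3(BJ)/def2-SVP in the gas phase.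

B: And the third.

A: For that one the calculation gives a barrier of 48.2 kcal/mol in electronic energy above the minimum at the reactant end of the path at ωB97M-V/def2-TZVP//B3LYP-D3(BJ)/def2-SVP in the gas phase.

B: That leaves the other end of the path. Where do the two fragments lie relative to the starting molecule?

A: Same order again. From the calculation comes a reaction energy of 15.3 kcal/mol in electronic energy between the minima at the two ends of the path at B3LYP-D3(BJ)/def2-SVP in the gas phase.

B: Go on.

A: Next the calculation gives a reaction energy of 13.0 kcal/mol in electronic energy between the minima at the two ends of the path at M06-2X/def2-TZVP//B3LYP-D3(BJ)/def2-SVP in the gas phase.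

B: And the remaining level?

A: The calculation gives a reaction energy of 12.8 kcal/mol in electronic energy between the minima at the two ends of the path at ωB97M-V/def2-TZVP//B3LYP-D3(BJ)/def2-SVP in the gas phase.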